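`CCOc1c(Cc2ccccc2)[c:3]([CH3:8])[n:5](-[c:6]2[n:2]ccc[c:4]2[F:1])[n:7]1`

From the ethoxy group at one end, the drawing runs through a five-membered ring, past its benzyl group, to N5, and N5-C6 then leads into a six-membered ring. What happens here is a turn about the bond that joins two aromatic rings, through the plane. Of the four atoms beside the axis, C3 bears a methyl group, N7 is bare, C4 bears a fluorine and N2 is bare. Going through the plane brings C3 past N2 and N7 past C4. OrbMol v2 (a neural network potential) yielded geometries and energies.

The forecaster began from the ortho neighbours on both sides of the bond, which meant that a flat arrangement came at some cost. In the flat form reached here, it placed the methyl group beside N2, the mildest contact a methyl group can find, as a bare ring nitrogen is small and its lone pair can even accept a weak attraction from a methyl hydrogen, and it took the outward splay of the five-membered ring as further relief. Across the bond it saw N7 facing the fluorine, where two electron-rich sites were pushed together with little true crowding, and it judged that cost mainly electrostatic. The other flat form, it argued, pressed methyl against fluorine and lone pair against lone pair, which made this passage the cheaper route. It held conjugation between the rings to favour flatness only modestly, and it therefore pictured a well twisted start, with the methyl group leaning toward N2 and N7 kept away from the fluorine. Flattening, in its view, lost little steric energy but paid the repulsion, partly repaid by conjugation, and it settled on a small barrier. It set the ethoxy and benzyl groups aside as remote.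

The calculation opens with the geometry. The twist about N5-C6 reads 1° at the saddle, against about 40° in the form it leaves and about 40° in the form it reaches. At the transition state the dihedral angle C3-N5-C6-C4 comes to 180°. For the twist at the start the guess came to 48°, about 8° too wide. The potential was trained to match ωB97M-V in def2-TZVPD. N5-C6 is 1.40 Å at all three points. Only this passage was computed, not the one that brings C3 past C4. In the form it leaves the angle N5-C6-N2 is 117°, at the saddle point 116°, in the form it reaches 117°. At the transition state, where C3 meets N2, H8···N2 is down to 2.63 Å. At the transition state, where N7 meets C4, N7···F1 is down to 2.61 Å.

Barriers count from the first minimum, as gas-phase electronic energy. The rotation carries a 1.7 kcal/mol barrier. A single starting conformer underlies the barrier. On the barrier the forecaster gave 3.0 kcal/mol, which is 1.3 kcal/mol too high. End minus start comes to 0.2 kcal/mol, and the two count as level.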